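The question is which bonds change, and between which atoms, in the step `C[C:9]#[N+:6][CH2-:1].C1C[CH:2]=[CH:5]O1>>C[C:9]1=[N:6][CH2:1][C@@H:5]2OCC[C@H:2]12`. As drawn, from left to right, this step is a 1,3-dipolar cycloaddition of a nitrile ylide to an alkene. In the ylide, a methyl group sits on C9, which is triple-bonded to N6; N6 carries a formal positive charge and is joined to C1, a methylene end with a formal negative charge. In the alkene, C2 and C5 share the double bond of a five-membered ring of four carbons and one oxygen: the ring oxygen sits on C5, a ring methylene group on C2, and each of the two carbons carries one hydrogen. Two bonds form, C9-C2 and C1-C5, and C2-C5 drops to a single bond. The new five-membered ring shares C2-C5 with the oxygen ring, and in it C9 bears the methyl group and a double bond to N6. Geometries from B3LYP-D3(BJ)/def2-SVP; on them electronic energies in the gas phase, barriers from the separated molecules. At M06-2X/def2-TZVP this step's barrier is 9.6 kcal/mol, at ωB97M-V/def2-TZVP 9.5 kcal/mol: a move by -0.1 kcal/mol. In its class the 250 steps computed alike have a median move of -0.2 kcal/mol; the middle eight tenths reach from -0.5 kcal/mol to +0.1 kcal/mol: this step lies inside that span. At -0.2 kcal/mol the class's median move adds little, so the allowance matters most; what carries over to a next step computed alike is the barrier at M06-2X/def2-TZVP plus the class's median, with an allowance of 0.3 kcal/mol, as an estimate of the barrier at ωB97M-V/def2-TZVP: it held in eight of ten or more of these steps. This step itself: 9.6 kcal/mol at M06-2X/def2-TZVP against 9.5 kcal/mol at ωB97M-V/def2-TZVP, 0.1 kcal/mol apart; with the median added 9.4 kcal/mol, 0.1 kcal/mol apart: within the allowance. None of the 250 steps counted is this step.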